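`Br[C:8]([CH:7]=[CH2:5])=[CH2:1].COC(=O)[C:3](Br)=[CH2:6]`

Six atoms make up the ring in which the bonds change: C1, C8, C7 and C5 from one molecule, C3 and C6 from its partner. The diene is `C=CC(=C)Br`, with labels `Br[C:8]([CH:7]=[CH2:5])=[CH2:1]`. It is an open chain of four carbons. C1 and C5 are its two methylene ends, C7 carries one hydrogen, and C8 carries a bromine atom. The partner is the alkene `C=C(Br)C(=O)OC`, with labels `COC(=O)[C:3](Br)=[CH2:6]`. C6 is its methylene end, with two hydrogens, while C3 carries no hydrogen and holds both a bromine atom and a methyl ester group, whose carbonyl carbon is bonded directly to C3. Each reacting atom of the alkene is therefore different in what it bears. The transition state is endo, and the diene in it is s-cis.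

Two bonds form and none breaks. C5-C6 forms between a methylene end of the diene and the methylene end of the alkene. C1-C3 forms between the remaining methylene end of the diene and the carbon of the alkene that bears bromine and ester. Within the ring, C5-C7 drops to a single bond, C8-C1 drops to a single bond, C6-C3 drops to a single bond, and C7-C8 rises to a double bond.

The product is `COC(=O)[C@]1(Br)CCC=C(Br)C1`, with labels `COC(=O)[C@@:3]1(Br)[CH2:1][C:8](Br)=[CH:7][CH2:5][CH2:6]1`. Its ring has six carbons, in the order C3, C1, C8, C7, C5, C6. The bromine atom of the diene stays on C8, which is a doubly bonded ring carbon, and C7 keeps its one hydrogen. C3 is a quaternary stereocentre that holds bromine, the methyl ester group, C1 and C6. C1, C5 and C6 are ring methylene groups, and C1 stands between the two carbons that bear bromine.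

This reaction's class has a card, which rests on 43 reactions of our own computing; each is, as drawn, a Diels-Alder reaction, and has a path that joins its two ends; all of them are computed here along the path that puts the dienophile's carbonyl, cyano or nitro group endo (under the diene, towards its two inner carbons) and places the carbon that bears it 1,3 to the diene's substituted carbon on the new ring, and pair a 2-substituted open-chain diene with a 1,1-disubstituted alkene. Energies are electronic energies at ωB97M-V/def2-TZVP//B3LYP-D3(BJ)/def2-SVP in the gas phase; a barrier counts from the separated molecules. The card's median barrier is 16.9 kcal/mol, and eight of ten of its barriers lie between 14.4 kcal/mol and 19.2 kcal/mol. Tried on its own members, each left out in turn, the median of the others misses the calculated barrier by 1.6 kcal/mol on the mean; 63% of these estimates lie within two kcal/mol. This reaction's own estimate, made without it, is 17.0 kcal/mol. The barrier from the calculation itself is 16.7 kcal/mol. Against the card's middle eight tenths this barrier lies inside the span. The estimate missed by 0.3 kcal/mol, too high; that is smaller than the card's mean error of 1.6 kcal/mol. At the saddle point, for C5-C6 eight of ten of the card's reactions have 1.98 Å to 2.11 Å, the card estimates 2.04 Å, and the calculation gives 2.07 Å; for C1-C3 eight of ten of the card's reactions have 2.44 Å to 2.68 Å, the card estimates 2.56 Å, and the calculation gives 2.49 Å. By how far its bonds have changed, this is an early transition state.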